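In the reactant `[CH2:3]=[CH:1]/[CH:8]=[CH:6]\[C:2](=[CH2:7])c1cccc(C#N)c1` six carbons form an open chain of three double bonds that runs from the methylene end C3 through C1, C8, C6 and C2 to the methylene end C7. C2 bears the benzene ring, whose cyano group stands meta to the point of attachment. The double bond in the middle of the chain is drawn cis, so both chain ends lie on the same side of it. In the product `N#Cc1cccc([C:2]2=[CH:6][CH:8]=[CH:1][CH2:3][CH2:7]2)c1` the chain has become a six-membered ring. C3-C7 forms as the one new bond. C1-C8 and C6-C2 rise to double bonds, while C3-C1, C8-C6 and C2-C7 each drop to a single bond.

The forecaster reasoned that the barrier would come mainly from twisting the two methylene ends and pressing the chain into a cyclic shape. It thought that the aryl group on an inner carbon should matter little, and that the remote cyano group should hardly touch the forming bond. The forecaster assumed an extended chain as the lowest reactant minimum, so that some conformational cost would be counted into the barrier. For the reaction energy it reasoned that trading a pi bond for a sigma bond should release energy, and that ring formation and lost conjugation would take part of it back. The linear conjugation of aryl group and diene in the product was expected to add somewhat to the release.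

A convention comes before any value: barriers are counted from the reactant at its lowest located minimum; unless something else is named they are given in electronic energy, in the gas phase, at ωB97M-V/def2-TZVP//B3LYP-D3(BJ)/def2-SVP. For the ring closure the calculation finds a 26.8 kcal/mol barrier in electronic energy above the reactant at its lowest located minimum at ωB97M-V/def2-TZVP//B3LYP-D3(BJ)/def2-SVP in the gas phase. On the height of the saddle point, the blind forecast of 32.0 kcal/mol for the barrier in electronic energy above the reactant at its lowest located minimum at ωB97M-V/def2-TZVP//B3LYP-D3(BJ)/def2-SVP in the gas phase lies 5.2 kcal/mol over the calculated value. The two sides of the step are separated by a -22.9 kcal/mol reaction energy in electronic energy between the separate, relaxed molecules of the two sides at ωB97M-V/def2-TZVP//B3LYP-D3(BJ)/def2-SVP in the gas phase. The blind forecast of -18.0 kcal/mol for the reaction energy in electronic energy between the separate, relaxed molecules of the two sides at ωB97M-V/def2-TZVP//B3LYP-D3(BJ)/def2-SVP in the gas phase lies 4.9 kcal/mol over the calculated value.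

The same saddle point can be quoted in other kinds of energy. Zero-point energy is the vibrational energy that a molecule keeps even in its lowest vibrational state. With this term included, going from electronic energy to electronic energy with zero-point energy at B3LYP-D3(BJ)/def2-SVP in the gas phase moves the barrier, counted from the reactant at its lowest located minimum, by 0.1 kcal/mol, which counts as about the same. The next kind yields a 26.1 kcal/mol barrier in enthalpy above the reactant at its lowest located minimum at ωB97M-V/def2-TZVP//B3LYP-D3(BJ)/def2-SVP in the gas phase. The thermal and entropic terms lead to a 27.7 kcal/mol barrier in free energy (harmonic, 1 atm) above the reactant at its lowest located minimum at ωB97M-V/def2-TZVP//B3LYP-D3(BJ)/def2-SVP in the gas phase. With the low modes treated differently the result is a 27.4 kcal/mol barrier in free energy (low modes after Grimme, 1 atm) above the reactant at its lowest located minimum at ωB97M-V/def2-TZVP//B3LYP-D3(BJ)/def2-SVP in the gas phase, and the other standard state gives a 27.4 kcal/mol barrier in free energy (low modes after Grimme, 1 M) above the reactant at its lowest located minimum at ωB97M-V/def2-TZVP//B3LYP-D3(BJ)/def2-SVP in the gas phase.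

The level of theory is the remaining choice: with the saddle point and the minima on both sides kept as optimised at B3LYP-D3(BJ)/def2-SVP, the barrier in electronic energy above the reactant at its lowest located minimum in the gas phase comes to 23.9 kcal/mol at B3LYP-D3(BJ)/def2-SVP, 23.0 kcal/mol at PBE0-D3(BJ)/def2-TZVP, 26.9 kcal/mol at ωB97X-D/6-311+G(d,p), 26.0 kcal/mol at ωB97X-D/def2-SVP and 26.8 kcal/mol at ωB97M-V/def2-TZVP. Against the geometry's own level, going from B3LYP-D3(BJ)/def2-SVP to PBE0-D3(BJ)/def2-TZVP//B3LYP-D3(BJ)/def2-SVP, in electronic energy in the gas phase, moves the barrier, counted from the reactant at its lowest located minimum, by 0.9 kcal/mol, which counts as about the same. For the range-separated functional in the small basis, going from B3LYP-D3(BJ)/def2-SVP to ωB97X-D/def2-SVP//B3LYP-D3(BJ)/def2-SVP, in electronic energy in the gas phase, raises the barrier, counted from the reactant at its lowest located minimum, by 2.1 kcal/mol. With the other basis set, going from B3LYP-D3(BJ)/def2-SVP to ωB97X-D/6-311+G(d,p)//B3LYP-D3(BJ)/def2-SVP, in electronic energy in the gas phase, raises the barrier, counted from the reactant at its lowest located minimum, by 3.0 kcal/mol.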